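On seeing `C1COC(/[CH:3]=[S+:5]/[O-:6])O1.CC(C)(C)[C:9]#[CH:4]>>CC(C)(C)[C:9]1=[CH:4][C@@H:3](C2OCCO2)[S:5][O:6]1`, the forecaster thought that C3 should be the more electrophilic end of the dipole, with the positively charged sulfur right beside it.

As drawn, from left to right, this step is a 1,3-dipolar cycloaddition of a sulfine (a thiocarbonyl oxide) to an alkyne.

Now read the drawing together with me, the way you would at the board. What sits where? S5 is bonded to C3 and to O6, and O6 carries the formal negative charge while S5 carries the positive one. C3 bears a hydrogen and a saturated ring holding two oxygens. On the other molecule, C4 is the terminal alkyne carbon, and C9 bears the tert-butyl group. Partner A is `[O-:6]/[S+:5]=[CH:3]/C1OCCO1`, which bears C3, S5 and O6, and partner B is `[CH:4]#[C:9]C(C)(C)C`, which bears C4 and C9. Which bonds must change? C3-C4 forms and O6-C9 forms, and these two new bonds close a ring of five atoms that contains S5. C3-S5 drops to a single bond, and C4-C9 drops from a triple to a double bond. Keep those labels in front of you, because you will need them all the way through.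

Now stay with the forecaster for a while. You have structures and nothing else at this point, and so did it. What would it make of the alkyne? The forecaster reasoned that the terminal carbon C4 should be the more nucleophilic end. It concluded that the C3-C4 interaction should lead and that this bond should be the shorter of the two at the transition state. And the other bond? The forecaster argued that O6 would be a hard, charge-bearing atom whose bond to a neutral alkyne carbon should develop later. It reasoned that the tert-butyl group on C9 would get in the way of the approach. The forecaster expected O6-C9 to be the longer forming bond for both reasons.

How high should the climb be? The forecaster assumed that an alkyne would be a less reactive dipolarophile than an alkene. It judged that the dipole would be only modestly stabilised. From these two points the forecaster inferred a definite figure for the barrier. How far along the path should the saddle point lie? The forecaster pictured a moderately asynchronous transition state. It concluded that the saddle point would be central.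

Write those expectations down, and now open the calculation, starting with the geometry. The saddle point carries a single imaginary frequency of 399i cm-1. The path has a single stage. What is the distance across the new carbon-carbon contact? The optimised structure has C3-C4 measuring 2.08 Å at the transition state. The forecast of 2.20 Å for C3-C4 is 0.12 Å longer than the calculated value and counts as a hit. Turn to the other contact, where you find O6-C9 measuring 2.41 Å. The forecast of 2.32 Å for O6-C9 is 0.09 Å shorter than the calculated value and counts as a hit.

Distances are one measure of progress, and bond orders are another. Charges are IAO charges and bond orders are Wiberg bond orders in the IAO basis, at B3LYP-D3(BJ)/def2-SVP. For the two new bonds you read C3-C4 with a bond order of 0.41 at the transition state and O6-C9 with a bond order of 0.22. Beside them stand C3-S5 with a bond order of 1.30, C4-C9 with a bond order of 2.47 and O6-S5 with a bond order of 1.17. The two forming bonds have made 30% of their change in bond order on average. The blind forecast that the transition state would be central does not hold: the saddle point is early.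

Now take the orbitals of the separate partners, and then the charge that passes between them. The gap from the HOMO of partner A to the LUMO of partner B at B3LYP-D3(BJ)/def2-SVP, 8.4 eV, is larger than the gap from the HOMO of partner B to the LUMO of partner A at B3LYP-D3(BJ)/def2-SVP, 5.0 eV. What has moved by the time the saddle point is reached? Partner B has given up 0.10 e of charge at the transition state, and partner A has taken up 0.10 e of charge at the transition state.

Follow the path on to its end. The ring stands closed there, with C3-C4 measuring 1.51 Å at the product end of the path and O6-C9 measuring 1.36 Å.

That leaves the energies, and you need the convention for them. What follows is electronic energy at ωB97M-V/def2-TZVP on geometries from B3LYP-D3(BJ)/def2-SVP in the gas phase wherever nothing else is named, with each barrier counted from the separated molecules. What does distortion cost, and how much comes back as interaction? The 14.5 kcal/mol of electronic energy to distort partner A, the 8.6 kcal/mol of electronic energy to distort partner B and the electronic interaction energy of -15.1 kcal/mol between them add up to the barrier of 8.0 kcal/mol in electronic energy above the separated molecules at B3LYP-D3(BJ)/def2-SVP in the gas phase. Over the whole step the calculation gives a -58.6 kcal/mol reaction energy in electronic energy between the separate, relaxed molecules of the two sides at ωB97M-V/def2-TZVP//B3LYP-D3(BJ)/def2-SVP in the gas phase. And the climb itself, how high is it? With the saddle point and the minima on both sides kept as optimised at B3LYP-D3(BJ)/def2-SVP, the barrier in electronic energy above the separated molecules in the gas phase comes to 8.0 kcal/mol at B3LYP-D3(BJ)/def2-SVP, 16.0 kcal/mol at B3LYP-D3(BJ)/def2-TZVP, 15.8 kcal/mol at ωB97X-D/6-311+G(d,p), 20.9 kcal/mol at ωB97X-D/def2-TZVP and 19.2 kcal/mol at ωB97M-V/def2-TZVP. The blind forecast of 19.0 kcal/mol for the barrier in electronic energy above the separated molecules at ωB97M-V/def2-TZVP//B3LYP-D3(BJ)/def2-SVP in the gas phase lies 0.2 kcal/mol under the calculated value and counts as a hit.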